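Student: How high is the barrier for turning `C=CN(O)CC=O` into `C=CO[C@H]1CN1O`, and what does the transition state look like?

Tutor: Let us go at it the way a forecaster did who saw only the drawn structures. The forecaster pictured a vinyl group wandering from nitrogen to the carbonyl oxygen while the nitrogen adds to the aldehyde carbon of its own chain.

The drawing itself says this much. With labels the step reads `C=[CH:2][N:3](O)C[CH:9]=[O:8]>>C=[CH:2][O:8][C@H:9]1C[N:3]1O`. N3 carries the vinyl carbon C2, a hydroxyl group and a methylene group, and that methylene group carries the aldehyde carbon C9 with its oxygen O8. In the product N3-C9 is a new bond. C9 is already tied to N3 through the methylene group, so a ring of three atoms closes. C2-O8 forms as well, and N3-C2 breaks. C9-O8 drops to a single bond. The reacting atoms N3, C2, O8 and C9 form a ring of four atoms at the transition state.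

From there the forecaster reasoned toward a barrier. It argued that such a four-atom arrangement should be demanding, since C2 would have to sit between N3 and O8 while N3 and C9 bend toward each other. It thought the orbital overlap would be poor. In the forecaster's view the hydroxyl group on N3 should weaken the nitrogen as a nucleophile toward C9. The forecaster assumed that the conjugation of the vinyl group with nitrogen would be given up along the way, and that the conjugation with oxygen would come only toward the end. A high barrier was expected for these reasons.

On the look of the transition state, the forecaster reasoned that the product would have to pay for its small ring and for the carbonyl double bond it gives up. The forecaster concluded that the step should be close to level in energy or somewhat costly, and that this should push the saddle point toward the product side. It expected a late transition state, with N3-C2 already considerably stretched and N3-C9 fairly short yet still some way from a finished bond.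

Now to the calculation, geometry first. The optimised saddle point has N3-C9 measuring 1.48 Å at the transition state, and the ring bond of the product comes out as N3-C9 measuring 1.45 Å at the product end of the path. For this closing bond, the blind forecast of 1.90 Å for N3-C9 at the transition state was 0.42 Å too long. The departing bond starts as N3-C2 measuring 1.40 Å at the reactant end of the path, and the saddle point shows N3-C2 measuring 1.60 Å at the transition state. The forecast of 2.05 Å for N3-C2 was 0.45 Å too long. The third bond, the one that takes up the vinyl group, appears as C2-O8 measuring 1.70 Å.

Lengths tell only part of how far each bond has come, and for the remainder bond orders are Wiberg bond orders in the IAO basis and charges are IAO charges, at B3LYP-D3(BJ)/def2-SVP. By that count N3-C9 stands at 87% of its change in bond order at the transition state, while C2-O8 stands at 56% of its change in bond order and N3-C2 stands at 35% of its change in bond order. Over the set, the three forming and breaking bonds have made 59% of their change in bond order on average. On where the saddle point lies between the two ends, the blind forecast that the transition state would be late does not hold: the saddle point is central.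

The energy is what remains of your question, and a convention goes with it: what follows is electronic energy at M06-2X/def2-TZVP on geometries from B3LYP-D3(BJ)/def2-SVP in the gas phase wherever nothing else is named, with each barrier counted from the minimum at the reactant end of the path. The two ends of the path are separated by a reaction energy in electronic energy between the minima at the two ends of the path at M06-2X/def2-TZVP//B3LYP-D3(BJ)/def2-SVP in the gas phase that comes to 14.3 kcal/mol. The climb to the four-atom ring is found to be a 75.1 kcal/mol barrier in electronic energy above the minimum at the reactant end of the path at M06-2X/def2-TZVP//B3LYP-D3(BJ)/def2-SVP in the gas phase. Set against that number, the blind forecast of 45.0 kcal/mol for the barrier in electronic energy above the minimum at the reactant end of the path at M06-2X/def2-TZVP//B3LYP-D3(BJ)/def2-SVP in the gas phase was 30.1 kcal/mol too low.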